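Student: For `N#C[C:3]#[N+:8][O-:6].COC(=O)[C:7]#[C:4]C(F)(F)F>>COC(=O)[c:7]1[c:3](C#N)[n:8][o:6][c:4]1C(F)(F)F`, which bonds change, what barrier does the calculation give in two kinds of calculation, and what may I allow for on a next step of this class?

Tutor: Start with the bonds that have to be made: C3-C7 and O6-C4. The step drawn here, read from left to right, is a 1,3-dipolar cycloaddition of a nitrile oxide to an alkyne. The nitrile oxide is `N#C[C:3]#[N+:8][O-:6]`. C3 carries the cyano group and is triply bonded to N8; N8 carries a formal positive charge and is singly bonded to O6, which carries a formal negative charge. C3 and O6 are the two ends of this three-atom unit, and they are the atoms that take up the new bonds. The alkyne is `COC(=O)[C:7]#[C:4]C(F)(F)F`. Its triple bond joins C7 and C4; C7 bears the methyl ester group, C4 bears the trifluoromethyl group, and neither carbon carries a hydrogen. The product, `COC(=O)[c:7]1[c:3](C#N)[n:8][o:6][c:4]1C(F)(F)F`, has a new five-membered ring made of O6, N8, C3, C7 and C4, and the two formal charges are gone. In that ring C3 keeps the cyano group, C7 keeps the ester group, and C4 holds the trifluoromethyl group and O6. The triple bonds C3-N8 and C7-C4 no longer stand as triple bonds: each is now a bond of the ring.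

Barriers from the separated molecules, in electronic energy, in the gas phase, on geometries optimised at B3LYP-D3(BJ)/def2-SVP. -7.0 kcal/mol: by so much this step's barrier moves from B3LYP/def2-SVP, 16.4 kcal/mol, to B3LYP-D3(BJ)/def2-SVP, 9.4 kcal/mol. Its class, 138 steps computed alike, has a median of -6.9 kcal/mol for that change, with eight of ten from -8.5 kcal/mol to -5.2 kcal/mol: this step lies inside that span. What carries over to a next step computed alike is the barrier at B3LYP/def2-SVP plus the class's median, with an allowance of 1.7 kcal/mol, as an estimate of the barrier at B3LYP-D3(BJ)/def2-SVP: of the steps counted, eight of ten or more bear that out. Taken as it is, this step's barrier at B3LYP/def2-SVP misses the one at B3LYP-D3(BJ)/def2-SVP by 7.0 kcal/mol; with the median added the sum reads 9.5 kcal/mol and misses by 0.1 kcal/mol: within the allowance. This step is itself among the 138 steps counted.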